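Exam question: follow the reaction `O=CC[Se:2]CC=O.Clc1ccc([C:4](=[O:5])[O:8][OH:7])cc1>>O=CC[Se:2](CC=O)=[O:7].Clc1ccc([C:4]([OH:5])=[O:8])cc1` from the reactant end of its path to the product end, and state where the transition state lies and in what sequence the bonds change.

At the reactant end stand the two partners, `O=CC[Se:2]CC=O` and `Clc1ccc([C:4](=[O:5])[O:8][OH:7])cc1`. As drawn, from left to right, this step is an oxidation of a selenide to the selenoxide by a peracid. In the selenide, Se2 is bonded to two methylene carbons, and each of these bears an aldehyde group. In the peracid, C4 is doubly bonded to O5 and singly bonded to O8; O8 is bonded to O7, and O7 carries H7. C4 also stands on a benzene ring that bears a chlorine atom para to it.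

Reading across the arrow, the selenoxide `O=CC[Se:2](CC=O)=[O:7]` has O7 on Se2, and the acid `Clc1ccc([C:4]([OH:5])=[O:8])cc1` has the former H7 on O5. Two bonds form, Se2-O7 and H7-O5, and two break, O7-H7 and O7-O8. C4-O5 drops to a single bond and O8-C4 rises to a double bond. O8 stays on C4, and Se2 keeps both methylene carbons. Oxygen O7 thus passes to selenium, and H7 passes to O5 on the same molecule that O7 leaves.

For the path itself, unless something else is named, barriers are counted from the complex of the two partners and given in electronic energy, in the gas phase, at B3LYP-D3(BJ)/def2-SVP. By bond order is meant the Wiberg bond order in the IAO basis.

Where does the transition state lie? The transition state is reached at 39% of the stretch of the path in which the bonds change. The atom to look at there is O7, the atom shared by Se2-O7, O7-H7 and O7-O8. At 39% of the stretch of the path in which the bonds change, the electronic energy at B3LYP-D3(BJ)/def2-SVP in the gas phase is 10.5 kcal/mol above the complex of the two partners, with Se2-O7 at 2.28 Å (bond order 0.42), H7-O5 at 1.70 Å (0.12), O7-H7 at 1.00 Å (0.73), O7-O8 at 1.79 Å (0.54). The climb to this saddle point comes out as a barrier of 10.5 kcal/mol in electronic energy above the complex of the two partners at B3LYP-D3(BJ)/def2-SVP in the gas phase. Beside it stands a barrier of 18.3 kcal/mol in electronic energy above the complex of the two partners at ωB97M-V/def2-TZVP//B3LYP-D3(BJ)/def2-SVP in the gas phase.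

How far along are the forming and breaking bonds at this transition state? At the transition state the four forming and breaking bonds stand, on average, at 25% of their change in bond order; under 40% counts as early and over 60% as late, so it is early; the per cent of the stretch measures something else, the place on the way. The path runs in one stage.

Do the bonds change together or one after the other? Along the path O7-H7 lags behind O7-O8, and along the path H7-O5 lags behind Se2-O7. Along the path H7-O5 and O7-H7 change together. At what point of the path is each bond half changed? O7-O8 is half changed at 43% of the stretch of the path in which the bonds change, and Se2-O7 is half changed at 53% of that stretch. Then H7-O5 is half changed at 90% of that stretch, and O7-H7 is half changed at 92% of that stretch.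

Then the atom to look at is H7, bonded to O7 on the left of the arrow and to O5 on the right. At 99% of the stretch of the path in which the bonds change, the electronic energy at B3LYP-D3(BJ)/def2-SVP in the gas phase is 8.2 kcal/mol below the complex of the two partners, with Se2-O7 at 1.79 Å (bond order 1.03), H7-O5 at 1.13 Å (0.57), O7-H7 at 1.41 Å (0.29), O7-O8 at 2.31 Å (0.04). The path goes on beyond the point at 99% of that stretch: the energy there is still 33.3 kcal/mol above the minimum at the product end of the path. The calculation finds a reaction energy of -41.5 kcal/mol in electronic energy between the minima at the two ends of the path at B3LYP-D3(BJ)/def2-SVP in the gas phase.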